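In `C=C(C[CH2:8][CH:5]([NH2:6])[NH2:2])C(C)=O>>[NH2+:6]=[C-:5][NH2:2].C=C(C[CH3:8])C(C)=O`, C8-H5 forms, C5-H5 breaks and C5-C8 breaks. The bonds that change in this step: a carbon-hydrogen bond forms, a carbon-carbon bond breaks, a carbon-hydrogen bond breaks and a carbon-nitrogen single bond becomes a double bond; the members of its class, steps that start from one molecule, drawn from two public data sets and recomputed here, share this pattern. Membership goes by the changing bonds and by which of them share an atom, not by what else the molecule bears; the largest member has 10 non-hydrogen atoms. The reactant is an unsaturated ketone with a geminal diamine at the end of a side chain. The substituted alkene carbon bears the acetyl group and a chain of two methylene groups, and the second of these is C8. C8 is bonded to C5, a saturated carbon whose four single bonds go to C8, H5 and the two amino nitrogens, N6 and N2. The reactant is neutral as drawn, with no ring anywhere. C5-C8 is the one link between C5 and the rest of the carbon skeleton, and its loss splits the molecule in two. H5 is the atom that changes partners: it starts on C5 and ends on C8. At the saddle point C5, C8 and H5 form a three-membered ring, and N2 and N6 lie outside it. One product is the ketone again, with C8 as the methyl end of a new ethyl group and H5 as its third hydrogen. The other product is a one-carbon fragment in which C5 bears N6 and N2 and nothing else. C5-N6 rises to a double bond. The drawing puts a formal negative charge on C5 and a formal positive charge on N6, so this fragment is neutral overall. On geometries from B3LYP-D3(BJ)/def2-SVP throughout: electronic energies in the gas phase, with barriers from the minimum at the reactant end of the path. This step's barrier is 64.9 kcal/mol at B3LYP-D3(BJ)/def2-SVP and 74.2 kcal/mol at ωB97M-V/def2-TZVP: it moves by +9.3 kcal/mol. For that change the class's median is +5.3 kcal/mol over 94 steps computed alike; eight of ten lie between +0.8 kcal/mol and +9.3 kcal/mol; this step lies at the upper edge of that span. A next step of this class computed alike: its barrier at B3LYP-D3(BJ)/def2-SVP plus the class's median, give or take 4.5 kcal/mol, is what to expect at ωB97M-V/def2-TZVP: it held in eight of ten or more of these steps. Two distances for this step: 9.3 kcal/mol between its barriers at B3LYP-D3(BJ)/def2-SVP and at ωB97M-V/def2-TZVP as they stand, 4.0 kcal/mol once the median is added (70.2 kcal/mol): the latter is within the allowance. This step is one of the 94 steps counted.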